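Begin with the ring of atoms in which the bonds change, and read it off the step as drawn: `CC(=O)[CH:9]=[N+:6]=[N-:8].CC[C:1](C)=[CH2:4]>>CC[C@:1]1(C)[N:8]=[N:6][C@@H:9](C(C)=O)[CH2:4]1`. As drawn, from left to right, this step is a 1,3-dipolar cycloaddition of a diazo compound to an alkene.

What are the two molecules on the left? One is `CC(=O)[CH:9]=[N+:6]=[N-:8]`, a chain of C9, N6 and N8 with an acetyl group and a hydrogen on C9; as drawn, N6 carries a formal positive charge and N8 a formal negative charge. The other is `[CH2:4]=[C:1](C)CC`, an alkene with the double bond C4-C1: C4 is a methylene end, and C1 carries a methyl group and an ethyl group. And on the right? You find one molecule, `CC[C@@:1]1(C)[CH2:4][C@H:9](C(C)=O)[N:6]=[N:8]1`, with no formal charges, and its ring has five atoms: C9, N6, N8, C1 and C4. Which bonds are new? Two bonds form: C9-C4 joins the carbon of the diazo chain to the methylene end, and N8-C1 joins the terminal nitrogen to the carbon that bears the methyl and ethyl groups. What is gone? Two double bonds as drawn: C9-N6 drops to a single bond, and C4-C1 drops to a single bond. C1 and C9 are stereocentres in the product, and the drawing gives one configuration at each.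

Throughout this class two molecules become one; the two reaction energies told here are taken between the separate, relaxed molecules of the two sides, as the product side's energy less the reactant side's; the level is B3LYP-D3(BJ)/def2-SVP in the gas phase, for geometries and harmonic frequencies too. In electronic energy the reaction energy is -28.8 kcal/mol, with zero-point energy -24.3 kcal/mol: this step's correction comes to +4.5 kcal/mol. The correction is a change in zero-point energy, the energy that every vibration keeps even at absolute zero: one molecule made from two has more vibrations than the two had together. Class aside, over 22,029 computed steps in which two molecules become one, none larger than 28 non-hydrogen atoms, the median of the corrections is +4.5 kcal/mol and four in five fall between +3.4 kcal/mol and +5.6 kcal/mol; where no class is known, add 4.5 kcal/mol to the electronic reaction energy and keep a margin of 1.1 kcal/mol. That margin comes from the classes counted, most of them cycloadditions, and holds less often outside them. In this one class 719 steps are counted: median correction +4.9 kcal/mol, four fifths of them between +4.1 kcal/mol and +5.6 kcal/mol; this step's own correction lies inside that range. On a further step of the class the estimate of the reaction energy with zero-point energy is its electronic reaction energy plus 4.9 kcal/mol, give or take 0.8 kcal/mol, as far as that range reaches from the median; neither margin says how accurate a reaction energy is at this level: each measures the spread of the correction. For this step the coarser estimate, -24.3 kcal/mol, meets the computed value to the tenth. By the class's median, -28.8 kcal/mol plus 4.9 kcal/mol, the estimate for this step is -23.9 kcal/mol: a gap of 0.4 kcal/mol to the computed -24.3 kcal/mol, inside the class's margin of 0.8 kcal/mol; here the coarser rule comes nearer.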